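Seeing `CC(C)(c1scc(-c2ccc(S(C)(=O)=O)cc2)c1-c1ccc(F)cc1)[OH:2].c1n(C)c[n+:4](c1)[C:6](C)=O.C(=O)(C)[O-:7]>>c1c(ccc(F)c1)-c1c(csc1C(C)([O:2][C:6](C)=O)C)-c1ccc(cc1)S(=O)(C)=O.[OH:7]C(=O)C.[n:4]1ccn(C)c1`, the forecaster thought that the acetyl methylimidazolium should be an excellent electrophile with a very good leaving group. The forecaster saw the drawings, the bonds that change, the method and the questions, but no number. In kind, the step is an acyl transfer from an acyl imidazolium ion to an alcohol, with a carboxylate taking the proton.

Read the drawing with me. In the reactants O2 carries H2, C6 is the acetyl carbon bonded to N4 of the ring, and O7 is an oxygen of the acetate. In the products O2 is bonded to C6, the former H2 sits on O7, and N4 is no longer bonded to C6. So O2-C6 and H2-O7 form, while C6-N4 and O2-H2 break.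

How high should the barrier be? The forecaster reasoned that acetate should be a very strong base in the gas phase. It thought that this base and the good electrophile should lower the barrier. It expected acetate to be held by both the hydroxyl hydrogen and the positively charged ring. It reasoned that this electrostatic hold should raise the barrier, because acetate would have to stay anchored to the proton while O2 reaches C6. The forecaster judged that the main penalty should come from the carbinol carbon bearing O2. It reasoned that two methyl groups and a thienyl ring with an ortho fluorophenyl neighbour should make the approach of O2 to C6 costly. It thought that the small acetyl group should limit this cost. From these opposing terms the forecaster inferred a value for the barrier.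

And what should you picture at the transition state? The forecaster pictured the forming O2-C6 bond as considerably longer than a finished single bond and well within bonding range. It reasoned that a neutral alcohol should be a poor nucleophile until it has lost much of its proton. It expected proton transfer to run ahead or at least keep pace, so that O2-H2 should be clearly stretched. The forecaster expected the proton to be shared between O2 and O7.

Now the calculation. Behind energies and structures stands the neural network potential OrbMol v2. The potential aims to copy ωB97M-V with def2-TZVPD. A small network taught on like steps at the potential's target DFT level adjusted the electronic energies and left the geometries unchanged. For the energies, values are gas-phase electronic energy, counted from the minimum on the reactant side; at the reactant end the molecules lie together as a single complex.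

How high is the step, then? The calculation returns a 14.2 kcal/mol barrier. The blind forecast of 14.0 kcal/mol for the barrier lay 0.2 kcal/mol too low. And the overall energy change? Here you have a -19.0 kcal/mol reaction energy from start to end of the path, where the products stay together as one complex. Just one starting arrangement and conformer of the partners was followed.

Now the geometry. The Wiberg bond orders come from GFN2-xTB.

Take the nitrogen that departs, and you find C6-N4 of length 1.46 Å at the reactant end of the path. Next comes a C6-N4 distance of 1.54 Å in the transition state, beside a bond order of 0.78 for C6-N4.

What about the acetate oxygen and the proton it receives? You can read an H2-O7 distance of 1.01 Å at the path's end. Next comes an H2-O7 distance of 1.12 Å at the transition state, beside a bond order of 0.55 for H2-O7.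

Turn now to the new link from O2 to the acetyl carbon, where you see an O2-C6 distance of 1.34 Å at the path's product end. Next comes a bond order of 0.43 for O2-C6 at the saddle point, beside O2-C6 at 1.84 Å in the transition state. The forecast of 1.75 Å for O2-C6 came out 0.09 Å too short.

And the hydroxyl bond? You start with O2-H2 at 0.99 Å at the path's start. Next comes a bond order of 0.28 for O2-H2 in the transition state, beside O2-H2 at 1.32 Å at the saddle point. The forecast of 1.25 Å for O2-H2 came out 0.07 Å too short. Zero-point energy is not part of the electronic energies, while a hydrogen moves in this step. The drawing leaves out a hydrogen bond from the former H2 to N4, present at the end. At the end of this path the imidazole has left the carbon; a shallow tetrahedral adduct on the way is not ruled out at the reference level.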